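I look at what sits where: `Cl[C:3]1=[CH:4][CH:5]=[CH:6]C1.O=C/[CH:8]=[CH:2]/c1ccco1>>O=C[C@H:8]1[C@@:3]2(Cl)C[C@H:6]([CH:5]=[CH:4]2)[C@@H:2]1c1ccco1`. The chlorine stands on C3, in a five-membered ring of C3, C4, C5, C6 and one methylene carbon. That methylene carbon links C3 and C6. C4, C5 and C6 each carry one hydrogen. In the other molecule, the formyl group stands on C8 and the furan ring on C2, so each carbon of that double bond carries one group.

The step drawn here, read from left to right, is a Diels-Alder reaction.

Two bonds form: C3-C8 and C6-C2. The first joins the chlorine-bearing carbon to the formyl-bearing carbon. The second joins the carbon beside the methylene to the carbon bearing the furan ring. C8-C2 drops to a single bond. C3-C4 and C5-C6 each drop to a single bond, and C4-C5 rises to a double bond. In the product the methylene carbon bridges C3 and C6.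

I take the geometries from B3LYP-D3(BJ)/def2-SVP: the saddle point and the minima on both sides were optimised there. The optimised saddle point is exo, with the formyl group s-cis to the reacting C8-C2 double bond, and its reacting atoms form a ring of six atoms. Every other level here is a single point on those geometries. How high is the barrier at the geometry's own level? What do the other levels give for this one saddle point, and what is the shift at each?

I fix the convention now: energies are given in electronic energy at B3LYP-D3(BJ)/def2-SVP in the gas phase and a barrier is counted from the separated molecules, unless something else is named.

The calculation gives a barrier of 10.2 kcal/mol above the separated molecules, in electronic energy at B3LYP-D3(BJ)/def2-SVP in the gas phase. For the step as a whole I have a reaction energy that comes to -19.9 kcal/mol between the separate, relaxed molecules of the two sides, in electronic energy at B3LYP-D3(BJ)/def2-SVP in the gas phase.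

Next I keep the basis set and take away the dispersion term, which brings me to B3LYP/def2-SVP. Here the saddle point stands at a barrier of 22.9 kcal/mol above the separated molecules, in electronic energy at B3LYP/def2-SVP//B3LYP-D3(BJ)/def2-SVP in the gas phase. The step as a whole comes with a reaction energy that comes to -8.5 kcal/mol between the separate, relaxed molecules of the two sides, in electronic energy at B3LYP/def2-SVP//B3LYP-D3(BJ)/def2-SVP in the gas phase. At B3LYP-D3(BJ)/def2-SVP, in electronic energy, the D3(BJ) dispersion term lowers the barrier, counted from the separated molecules, by 12.7 kcal/mol.

One basis set remains. I restore the dispersion term and turn to B3LYP-D3(BJ)/def2-TZVP. On those same geometries I get a barrier of 16.1 kcal/mol above the separated molecules, in electronic energy at B3LYP-D3(BJ)/def2-TZVP//B3LYP-D3(BJ)/def2-SVP in the gas phase. Beside it stands a reaction energy that comes to -11.5 kcal/mol between the separate, relaxed molecules of the two sides, in electronic energy at B3LYP-D3(BJ)/def2-TZVP//B3LYP-D3(BJ)/def2-SVP in the gas phase. In electronic energy in the gas phase, the change from B3LYP-D3(BJ)/def2-SVP to B3LYP-D3(BJ)/def2-TZVP//B3LYP-D3(BJ)/def2-SVP raises the barrier, counted from the separated molecules, by 5.9 kcal/mol. Outside that comparison, ωB97M-V/def2-TZVP, which benchmarks usually find more accurate, gives this step a barrier of 15.4 kcal/mol and a reaction energy of -25.1 kcal/mol on the same geometries.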